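Look first at what sits around the reacting atoms in `O=c1o[cH:4][c:9](C(F)(F)F)[cH:5][cH:7]1.Br[C:6]#[CH:2]>>O=C1O[C@@H:4]2[C:9](C(F)(F)F)=[CH:5][C@H:7]1[C:6](Br)=[CH:2]2`: the trifluoromethyl group stands on C9, right beside C4, and a bromine stands on C6, the alkyne carbon whose partner C2 carries a hydrogen. The step drawn here, read from left to right, is a Diels-Alder reaction of a 2-pyrone with an alkyne. On the left are two molecules. One is the pyrone, a six-membered ring of five carbons and one oxygen, with a carbonyl group on the ring carbon next to that oxygen. The other is acetylene with one hydrogen replaced by bromine. On the right is a single bridged ring ester: C4 and C7 are the bridgeheads, and three two-atom bridges link them, namely the ester unit, C9 and C5, and C2 and C6. Two bonds form, C7-C6 and C4-C2, and none breaks as drawn. C6-C2 is a triple bond on the left and a double bond on the right. With the pyrone written in alternating double bonds, C7-C5 and C9-C4 drop to single bonds and C5-C9 rises to a double bond. C4 is the ring carbon bonded to the ring oxygen, and C7 is the ring carbon bonded to the carbonyl carbon. The bromine-bearing carbon goes onto C7, and the hydrogen-bearing carbon goes onto C4. Both bridgeheads are drawn with defined stereochemistry. For both reaction energies the reactant side's energy is taken off the product side's: a difference between the separate, relaxed molecules of the two sides; the geometries, the harmonic frequencies and the energies all come from one level, B3LYP-D3(BJ)/def2-SVP in the gas phase; the class is one in which two molecules become one; free energies are for ideal gases at 298.15 K, each species at 1 atm. This step's reaction energy is -43.9 kcal/mol in electronic energy and -27.4 kcal/mol in free energy: a correction of +16.5 kcal/mol. The entropy term alone comes to +13.7 kcal/mol: the product is one molecule where two moved and turned freely, and that motion is now vibration; beside the entropy term stands +2.8 kcal/mol of zero-point energy and thermal enthalpy. Taking every class together, over 22,021 computed steps in which two molecules become one, none larger than 28 non-hydrogen atoms, +18.1 kcal/mol is the median correction, and from +16.1 kcal/mol to +19.7 kcal/mol lie four in five; where no class is known, add 18.1 kcal/mol to the electronic reaction energy and keep a margin of 2.0 kcal/mol. That margin comes from the classes counted, most of them cycloadditions, and does not hold for every class: many steps that join two molecules add only about 15 kcal/mol. +18.1 kcal/mol is the median correction of 389 counted steps of this one class; four in five of them lie from +16.6 kcal/mol to +18.9 kcal/mol; this step's own correction lies under that range. For a further step of the class: add 18.1 kcal/mol to its electronic reaction energy to obtain the one in free energy; margin 1.5 kcal/mol (how far that range reaches from its median); such a margin covers the correction alone and says nothing of how accurate either reaction energy is. Here the rule by the count of molecules yields -25.8 kcal/mol and the calculation -27.4 kcal/mol: a gap of 1.6 kcal/mol, inside that rule's margin of 2.0 kcal/mol. With the class known, -43.9 kcal/mol plus 18.1 kcal/mol comes to -25.8 kcal/mol, which leaves 1.6 kcal/mol to the computed -27.4 kcal/mol, outside the class's margin of 1.5 kcal/mol; on this step neither rule is the closer.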